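At the reactant end of the path lie carbon monoxide and a small alkene that carries an amino group, and the reaction as drawn is `[C-:1]#[O+:5].C[C:6](=[CH:8]N)[CH3:4]>>C[C:6](=[C:1]=[O:5])[CH:8](N)[CH3:4]`. What exactly does the drawing demand? In the alkene, C6 holds two methyl groups and a double bond to C8, and C8 holds the amino group. In `C[C:6](=[C:1]=[O:5])[CH:8]([CH3:4])N`, C6 holds one methyl group and is joined to C1, while C8 holds the amino group and C4, the methyl carbon that stands on C6 in the alkene. So C6-C1 forms, C8-C4 forms and C4-C6 breaks: two bonds form and one breaks. C8-C6 drops to a single bond. C1-O5 is drawn triple in carbon monoxide and double on the other side of the arrow.

The drawing stops there. It gives no energy and no distance, and a sceptic takes from it the connectivity and nothing else. Three things remain open. How high is the barrier? Where on the path does the transition state lie? Do the bonds change together or one after the other?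

Each answer needs a number, and each number needs its terms. Barriers are counted from the complex of the two partners; unless something else is named they are given in electronic energy, in the gas phase, at B3LYP-D3(BJ)/def2-SVP. By bond order is meant the Wiberg bond order in the IAO basis, by charge the IAO charge.

Three bonds need watching along the way: C6-C1, C8-C4 and C4-C6. Where do they stand near the beginning of the stretch in which they change? 3% into the stretch of the path in which the bonds change, the electronic energy at B3LYP-D3(BJ)/def2-SVP in the gas phase stands at 26.8 kcal/mol above the complex of the two partners; C6-C1 is 2.13 Å long (bond order 0.25), C8-C4 is 2.42 Å long (0.01), C4-C6 is 1.52 Å long (1.01).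

A height needs a place on the path. Where is it? The transition state lies at 68% of the stretch of the path in which the bonds change, and judged by how far the bond changes have come, the transition state is central. That is a statement about position, and the atoms have to be inspected as well. What do the three bonds show at that point? 68% into the stretch of the path in which the bonds change, the electronic energy at B3LYP-D3(BJ)/def2-SVP in the gas phase stands at 80.6 kcal/mol above the complex of the two partners; C6-C1 is 1.51 Å long (bond order 1.14), C8-C4 is 1.95 Å long (0.46), C4-C6 is 1.83 Å long (0.51).

Now the height itself. The climb comes out as an 80.6 kcal/mol barrier in electronic energy above the complex of the two partners at B3LYP-D3(BJ)/def2-SVP in the gas phase. A second figure stands right beside it, an 85.1 kcal/mol barrier in electronic energy above the complex of the two partners at ωB97M-V/def2-TZVP//B3LYP-D3(BJ)/def2-SVP in the gas phase.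

That leaves the sequence. Is there one stretch of change or several? The path runs in one stage. For each bond the test is the place where its change reaches the midway mark: C6-C1 is half changed at 52% of the stretch of the path in which the bonds change; C8-C4 is half changed at 71% of that stretch; C4-C6 is half changed at 68% of that stretch.

One more inspection remains. What do the three bonds show at the far edge of the stretch? 100% into the stretch of the path in which the bonds change, the electronic energy at B3LYP-D3(BJ)/def2-SVP in the gas phase stands at 45.6 kcal/mol above the complex of the two partners; C6-C1 is 1.34 Å long (bond order 1.67), C8-C4 is 1.70 Å long (0.89), C4-C6 is 2.14 Å long (0.05). At 100% of that stretch the path is not yet at its end: the energy there lies 45.1 kcal/mol above the minimum at the product end of the path. The calculation gives a reaction energy of 0.5 kcal/mol in electronic energy between the minima at the two ends of the path at B3LYP-D3(BJ)/def2-SVP in the gas phase.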